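`CS(=O)(=O)[N:5]=[N+:7]=[N-:2].C[C:8](C1CC1)=[CH2:6]`

Student: Can you walk me through this step, bond by bond, from the azide and the alkene to the ring?

Tutor: Start with the bonds. N5-C6 and N2-C8 have to form, and this is the reaction as drawn: `CS(=O)(=O)[N:5]=[N+:7]=[N-:2].C[C:8](C1CC1)=[CH2:6]>>CS(=O)(=O)[N:5]1[N:7]=[N:2][C@@:8](C)(C2CC2)[CH2:6]1`. As drawn, from left to right, this step is a 1,3-dipolar cycloaddition of an azide to an alkene.

Now read the two reactants one at a time. In `CS(=O)(=O)[N:5]=[N+:7]=[N-:2]` the sulfur carries a methyl group and two oxygens, and it is bonded to N5. From N5 a chain runs on to N7 and then to N2, with a double bond at each link; N7 is drawn with a plus sign and N2 with a minus sign. In `C[C:8](C1CC1)=[CH2:6]` the double bond joins the methylene end C6 to C8, and C8 also carries a methyl group and a cyclopropyl ring of three carbons.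

The two ends of the nitrogen chain are N5 and N2, and the two ends of the double bond are C6 and C8. N5 is joined to C6 in the drawn product, and N2 is joined to C8. That product is `CS(=O)(=O)[N:5]1[N:7]=[N:2][C@@:8](C)(C2CC2)[CH2:6]1`, with a ring of five atoms: N5, N7, N2, C8 and C6. In this ring C6-C8 drops to a single bond, and N5-N7 drops to a single bond. N7-N2 is drawn double on both sides of the arrow. C8 keeps its methyl group and its cyclopropyl ring, and N5 keeps its bond to sulfur.

Two conventions come in here. Unless something else is named, an energy here is an electronic energy at B3LYP-D3(BJ)/def2-SVP in the gas phase and a barrier is counted from the complex of the two partners. The bond orders are of Wiberg's kind, in the IAO basis and the charges are IAO charges.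

Now follow the path from the reactant end, with an eye on the pairs N5 and C6, N2 and C8. Once 24% of the stretch of the path in which the bonds change lies behind, the electronic energy at B3LYP-D3(BJ)/def2-SVP in the gas phase has come to 19.4 kcal/mol above the complex of the two partners; N5-C6 measures 2.31 Å (bond order 0.18), N2-C8 measures 2.34 Å (0.18).

Where does the transition state lie? The transition state lies at 39% of the stretch of the path in which the bonds change.

How high does it stand? The calculation gives a barrier of 21.2 kcal/mol at B3LYP-D3(BJ)/def2-SVP in the gas phase, in electronic energy, above the complex of the two partners. Beside it stands a barrier of 25.4 kcal/mol at ωB97M-V/def2-TZVP//B3LYP-D3(BJ)/def2-SVP in the gas phase, in electronic energy, above the complex of the two partners.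

How far have the forming bonds come at that saddle point? The two forming bonds have made 34% of their change in bond order at the transition state, on average: by that measure (under 40% early, over 60% late) it is early; where it lies on the way, in per cent of the stretch, is another measure.

The path has a single stage.

Turn again to N5-C6 and N2-C8, the two bonds that close the ring. Once 97% of the stretch of the path in which the bonds change lies behind, the electronic energy at B3LYP-D3(BJ)/def2-SVP in the gas phase has come to 9.9 kcal/mol below the complex of the two partners; N5-C6 measures 1.57 Å (bond order 0.91), N2-C8 measures 1.62 Å (0.88).

The path goes on beyond the point at 97% of that stretch: the energy there is still 10.1 kcal/mol above the minimum at the product end of the path. The step as a whole has a reaction energy of -20.0 kcal/mol at B3LYP-D3(BJ)/def2-SVP in the gas phase, in electronic energy, between the minima at the two ends of the path.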